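Let us put the step on the board: `CN1[CH2:5][CH:1]=[C:8](c2ccc([N+](=O)[O-])cc2)[CH2:7]1>>Cn1[cH:5][cH:1][c:8](-c2ccc([N+](=O)[O-])cc2)[cH:7]1.[H][H]`. The forecaster reasoned that the hydrogens on the two ring carbons beside the nitrogen would leave across the unit from C5 to C7, and that the ring would turn aromatic in the same motion. The step drawn here, read from left to right, is a loss of dihydrogen from a five-membered ring (a 1,4-elimination across the ring).

We read the drawing with care before going on. The ring holds five atoms: the nitrogen, C5, C1, C8 and C7. The nitrogen carries a methyl group, C8 carries the nitroaryl group, and C1-C8 is the double bond as drawn. H5 is on C5 and H7 is on C7. On the way to the product H5-C5 and C7-H7 break, and H5-H7 forms. In the drawn product, C5-C1 and C8-C7 rise to double bonds, and C1-C8 drops to a single bond.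

Now we follow the forecaster's argument, still with no numbers on the board. The forecaster reasoned that breaking two carbon-hydrogen bonds at once would be costly while the bond between the hydrogens would be only partly made. The forecaster argued that the nitroaryl group should change the barrier only slightly. The forecaster judged that this cost would set the barrier, and it guessed one figure for it. The forecaster expected both carbon-hydrogen bonds to be stretched at the transition state but not yet broken. The forecaster reasoned that the aryl group on C8 would make C7 slightly more willing to release its hydrogen, so C7-H7 might be marginally longer than H5-C5. The forecaster pictured the ring as part way to the product at the saddle point, and it concluded that the transition state would be central.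

Let us turn to the calculation and begin with the energy. Throughout, the level is ωB97M-V/def2-TZVP//B3LYP-D3(BJ)/def2-SVP in the gas phase and the energies are given in free energy (harmonic, 1 M), unless something else is named; a barrier is counted from the minimum at the reactant end of the path. For the climb, the calculation gives a barrier of 43.7 kcal/mol in free energy (harmonic, 1 M) above the minimum at the reactant end of the path at ωB97M-V/def2-TZVP//B3LYP-D3(BJ)/def2-SVP in the gas phase. The blind forecast of 43.0 kcal/mol for the barrier in free energy (harmonic, 1 M) above the minimum at the reactant end of the path at ωB97M-V/def2-TZVP//B3LYP-D3(BJ)/def2-SVP in the gas phase came out 0.7 kcal/mol too low, which counts as a hit. The whole step comes to a reaction energy of -5.0 kcal/mol in free energy (harmonic, 1 M) between the minima at the two ends of the path at ωB97M-V/def2-TZVP//B3LYP-D3(BJ)/def2-SVP in the gas phase. The path has a single stage.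

We move to the geometry and start on C5. The optimised structures have H5-C5 at 1.12 Å at the reactant end of the path and H5-C5 at 1.51 Å at the transition state. The forecast of 1.48 Å for H5-C5 came out 0.03 Å too short, which counts as a hit. Across the ring, on C7, we write down C7-H7 at 1.12 Å at the reactant end of the path and C7-H7 at 1.48 Å at the transition state. The forecast of 1.52 Å for C7-H7 came out 0.04 Å too long, which counts as a hit. Between the two departing hydrogens we find H5-H7 at 1.12 Å, and the finished dihydrogen has H5-H7 at 0.76 Å at the product end of the path.

We need one convention for the next column on the board: by bond order is meant the Wiberg bond order in the IAO basis, by charge the IAO charge, at B3LYP-D3(BJ)/def2-SVP. Let us look at the hydrogens on their own. The calculation puts 0.10 e on H5 at the reactant end of the path and -0.02 e on H5 at the transition state. Its partner has 0.10 e on H7 at the reactant end of the path and -0.01 e on H7 at the transition state.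

Next, the ring carbons. The skeleton has C5-C1 with a bond order of 1.22, C8-C7 with a bond order of 1.17 and C1-C8 with a bond order of 1.57. How far has each of the three bonds to hydrogen come? H5-C5 has made 49% of its change in bond order, and C7-H7 has made 47% of its change in bond order. H5-H7 has made 39% of its change in bond order. Along the path H5-C5 and C7-H7 change together, and H5-C5 and C7-H7 are about equally far along at the transition state. The three forming and breaking bonds have made 45% of their change in bond order on average at the transition state. As for the place of the saddle point on the path, the blind forecast that the transition state would be central holds: this is a central transition state.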